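`[CH2:5]=[O+:2][O-:4].FC(F)(F)C(F)(F)[CH:3]=[CH2:8]`

The bonds to be made are C5-C8 and O4-C3, and the double bonds that have to become single are C5-O2 and C8-C3, as the step is drawn: `[CH2:5]=[O+:2][O-:4].FC(F)(F)C(F)(F)[CH:3]=[CH2:8]>>FC(F)(F)C(F)(F)[C@@H:3]1[O:4][O:2][CH2:5][CH2:8]1`. The step drawn here, read from left to right, is a 1,3-dipolar cycloaddition of a carbonyl oxide to an alkene. The left side holds two molecules. The carbonyl oxide `[CH2:5]=[O+:2][O-:4]` is an open chain of three heavy atoms: the methylene carbon C5, the middle oxygen O2 with a formal positive charge, and the terminal oxygen O4 with a formal negative charge. The alkene `FC(F)(F)C(F)(F)[CH:3]=[CH2:8]` has its double bond between the terminal methylene carbon C8 and C3, and C3 carries one hydrogen and a pentafluoroethyl group. The right side holds one molecule, `FC(F)(F)C(F)(F)[C@@H:3]1[O:4][O:2][CH2:5][CH2:8]1`, with neither of the formal charges of the carbonyl oxide. Its five-membered ring runs through C3, O4, O2, C5 and C8, with the two oxygens adjacent and the two methylene carbons adjacent. O4, the oxygen that bore the negative charge, is the ring oxygen attached to the carbon with the pentafluoroethyl group. C3 is a stereocentre in the product, and the drawing gives it one configuration.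

Both reaction energies are differences between the separate, relaxed molecules of the two sides, product side less reactant side; geometries, harmonic frequencies and energies are all computed at B3LYP-D3(BJ)/def2-SVP in the gas phase; the class is one in which two molecules become one; each species counts as an ideal gas at 1 atm, 298.15 K. The correction of this step is +18.2 kcal/mol: its reaction energy is -68.6 kcal/mol in electronic energy and -50.4 kcal/mol in free energy. +14.2 kcal/mol is the entropy term by itself: two freely moving molecules have become one, which trades translation and rotation for vibration; beside the entropy term stands +4.0 kcal/mol of zero-point energy and thermal enthalpy. Over 22,021 computed steps of every class in which two molecules become one (up to 28 non-hydrogen atoms), the corrections have their median at +18.1 kcal/mol; +16.1 kcal/mol to +19.7 kcal/mol holds four in five; for a step whose class is not counted, that gives: electronic reaction energy plus 18.1 kcal/mol, margin 2.0 kcal/mol. That margin comes from the classes counted, most of them cycloadditions, and does not hold for every class: many steps that join two molecules add only about 15 kcal/mol. Counting this class alone, 241 steps give a median correction of +17.9 kcal/mol, four in five between +17.2 kcal/mol and +18.6 kcal/mol; this step's own correction lies inside that range. With the class known, add 17.9 kcal/mol to a further step's electronic reaction energy to get the one in free energy, with a margin of 0.7 kcal/mol, as far as that range reaches from the median; the two margins come from how far the corrections scatter; the error of the level itself is in neither. The coarser rule, worked on this step, gives -50.5 kcal/mol where the calculation has -50.4 kcal/mol: 0.1 kcal/mol apart, inside the coarser rule's margin of 2.0 kcal/mol. By the class's rule the estimate is -68.6 kcal/mol plus 17.9 kcal/mol, or -50.7 kcal/mol: a gap of 0.3 kcal/mol to the computed -50.4 kcal/mol, inside that rule's margin of 0.7 kcal/mol; on this step the rule by the count of molecules is the closer of the two.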